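Let us put the step on the board: `FC(F)(F)/[CH:8]=[CH:3]/[CH:6]=[CH2:7].O=[N+]([O-])/[CH:1]=[CH:5]/C(F)(F)F>>O=[N+]([O-])[C@H:1]1[C@@H:8](C(F)(F)F)[CH:3]=[CH:6][CH2:7][C@@H:5]1C(F)(F)F`. We have two bonds to make, C7-C5 and C8-C1, and a ring of six carbons closes through them. Nothing in the drawing breaks outright. C6-C3 rises to a double bond, C7-C6 drops to a single bond, C3-C8 drops to a single bond, and C5-C1 drops to a single bond. In the ring, C1 carries the nitro group, while C5 and C8 each carry a trifluoromethyl group. The step drawn here, read from left to right, is a Diels-Alder reaction.

The saddle point between these two ends is an endo one, with the reacting atoms in a ring of six atoms. How high is it? And how far does its height depend on the kind of energy we quote and on the level we quote it at?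

We settle one convention: unless something else is named, barriers are counted from the separated molecules and given in electronic energy, in the gas phase, at ωB97M-V/def2-TZVP//B3LYP-D3(BJ)/def2-SVP. On that footing, the calculation gives a barrier that comes to 14.1 kcal/mol above the separated molecules, in electronic energy at ωB97M-V/def2-TZVP//B3LYP-D3(BJ)/def2-SVP in the gas phase.

Now for the kinds of energy, one rung at a time. With zero-point energy included, we arrive at a barrier that comes to 15.9 kcal/mol above the separated molecules, in electronic energy with zero-point energy at ωB97M-V/def2-TZVP//B3LYP-D3(BJ)/def2-SVP in the gas phase. Enthalpy brings us to a barrier that comes to 15.1 kcal/mol above the separated molecules, in enthalpy at ωB97M-V/def2-TZVP//B3LYP-D3(BJ)/def2-SVP in the gas phase. Free energy is the next rung, and there we read a barrier that comes to 30.7 kcal/mol above the separated molecules, in free energy (harmonic, 1 atm) at ωB97M-V/def2-TZVP//B3LYP-D3(BJ)/def2-SVP in the gas phase.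

The treatment of low modes after Grimme gives each vibration an entropy between that of a harmonic oscillator and that of a free rotor, the softer the vibration the closer to the rotor, while zero-point energy and enthalpy stay harmonic. That treatment leaves us with a barrier that comes to 31.3 kcal/mol above the separated molecules, in free energy (low modes after Grimme, 1 atm) at ωB97M-V/def2-TZVP//B3LYP-D3(BJ)/def2-SVP in the gas phase.

The standard state is the last thing to change in this series. The harmonic free energy then stands as a barrier that comes to 28.8 kcal/mol above the separated molecules, in free energy (harmonic, 1 M) at ωB97M-V/def2-TZVP//B3LYP-D3(BJ)/def2-SVP in the gas phase. The free energy with low modes after Grimme then stands as a barrier that comes to 29.4 kcal/mol above the separated molecules, in free energy (low modes after Grimme, 1 M) at ωB97M-V/def2-TZVP//B3LYP-D3(BJ)/def2-SVP in the gas phase.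

Next we keep the geometries and change the level. Side by side, the barrier in electronic energy above the separated molecules in the gas phase, always with the saddle point and the minima on both sides as optimised at B3LYP-D3(BJ)/def2-SVP, comes to 5.5 kcal/mol at B3LYP-D3(BJ)/def2-SVP, 13.9 kcal/mol at ωB97X-D/6-311+G(d,p), 9.8 kcal/mol at ωB97X-D/def2-SVP, 16.6 kcal/mol at ωB97X-D/def2-TZVP and 14.1 kcal/mol at ωB97M-V/def2-TZVP. Each of these can be set against the level of the geometry itself. From B3LYP-D3(BJ)/def2-SVP to ωB97X-D/6-311+G(d,p)//B3LYP-D3(BJ)/def2-SVP the barrier, counted from the separated molecules, rises by 8.4 kcal/mol; both barriers are in electronic energy in the gas phase. Next, from B3LYP-D3(BJ)/def2-SVP to ωB97X-D/def2-SVP//B3LYP-D3(BJ)/def2-SVP the barrier, counted from the separated molecules, rises by 4.3 kcal/mol; both barriers are in electronic energy in the gas phase. Finally, from B3LYP-D3(BJ)/def2-SVP to ωB97X-D/def2-TZVP//B3LYP-D3(BJ)/def2-SVP the barrier, counted from the separated molecules, rises by 11.1 kcal/mol; both barriers are in electronic energy in the gas phase.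

Where does the step lead? The step shows a reaction energy that comes to -46.9 kcal/mol between the minima at the two ends of the path, in electronic energy at ωB97M-V/def2-TZVP//B3LYP-D3(BJ)/def2-SVP in the gas phase. The same path shows a reaction energy that comes to -44.4 kcal/mol between the minima at the two ends of the path, in electronic energy at B3LYP-D3(BJ)/def2-SVP in the gas phase.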